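The ring of atoms in which the bonds change is what has to be known first, and the drawn reaction supplies it: `Br[c:1]1o[cH:4][cH:2][cH:9]1.Fc1cc(F)cc([CH:5]=[O:8])c1>>Fc1cc(F)cc([C@H:5]2[C@:1]3(Br)O[C@@H:4]([CH:2]=[CH:9]3)[O:8]2)c1`. At the saddle point the reacting atoms form a ring of six atoms: C1, C9, C2 and C4 from `Brc1ccco1`, with C5 and O8 from `O=Cc1cc(F)cc(F)c1`. The shape there is endo. As drawn, from left to right, this step is a hetero-Diels-Alder reaction of a diene with a heterodienophile.

Which bonds have to change? C1-C5 forms and C4-O8 forms. C1-C9 drops to a single bond, C2-C4 drops to a single bond, C9-C2 rises to a double bond, and C5-O8 drops to a single bond.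

Where do the structures come from? The saddle point and the minima on both sides were optimised at B3LYP-D3(BJ)/def2-SVP, and every other level here is a single point on those geometries. Three things remain open. How high is the barrier at each level? How do the two sides of the step stand against each other? And how large is each difference from the geometry's own level?

Here the level is B3LYP-D3(BJ)/def2-SVP in the gas phase, energies are told in electronic energy and a barrier is measured from the separated molecules, save where something else is named. For the barrier, the calculation finds a 21.5 kcal/mol barrier above the separated molecules, in electronic energy at B3LYP-D3(BJ)/def2-SVP in the gas phase. A sceptic now asks for the other levels, one at a time. The first single point brings a 20.0 kcal/mol barrier above the separated molecules, in electronic energy at M06-2X/6-31G(d)//B3LYP-D3(BJ)/def2-SVP in the gas phase. A change of functional and basis set brings a 17.6 kcal/mol barrier above the separated molecules, in electronic energy at PBE0-D3(BJ)/def2-SVP//B3LYP-D3(BJ)/def2-SVP in the gas phase. Keeping that functional and changing the basis set brings a 19.9 kcal/mol barrier above the separated molecules, in electronic energy at PBE0-D3(BJ)/def2-TZVP//B3LYP-D3(BJ)/def2-SVP in the gas phase. The remaining single point brings a 25.8 kcal/mol barrier above the separated molecules, in electronic energy at ωB97X-D/def2-TZVP//B3LYP-D3(BJ)/def2-SVP in the gas phase.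

What of the two ends of the step? The optimised structures themselves carry a reaction energy of 5.7 kcal/mol between the separate, relaxed molecules of the two sides, in electronic energy at B3LYP-D3(BJ)/def2-SVP in the gas phase. The same structures also carry a reaction energy of -2.0 kcal/mol between the separate, relaxed molecules of the two sides, in electronic energy at M06-2X/6-31G(d)//B3LYP-D3(BJ)/def2-SVP in the gas phase. Next stands a reaction energy of -2.0 kcal/mol between the separate, relaxed molecules of the two sides, in electronic energy at PBE0-D3(BJ)/def2-SVP//B3LYP-D3(BJ)/def2-SVP in the gas phase. The basis set changes again for a reaction energy of 0.6 kcal/mol between the separate, relaxed molecules of the two sides, in electronic energy at PBE0-D3(BJ)/def2-TZVP//B3LYP-D3(BJ)/def2-SVP in the gas phase. The remaining single point gives a reaction energy of 5.0 kcal/mol between the separate, relaxed molecules of the two sides, in electronic energy at ωB97X-D/def2-TZVP//B3LYP-D3(BJ)/def2-SVP in the gas phase.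

How large is each difference in the barrier, taken in the same sequence? Beginning with the first single point, set against B3LYP-D3(BJ)/def2-SVP, M06-2X/6-31G(d)//B3LYP-D3(BJ)/def2-SVP lowers the barrier, counted from the separated molecules, by 1.5 kcal/mol; both barriers are in electronic energy in the gas phase. For the second, set against B3LYP-D3(BJ)/def2-SVP, PBE0-D3(BJ)/def2-SVP//B3LYP-D3(BJ)/def2-SVP lowers the barrier, counted from the separated molecules, by 3.9 kcal/mol; both barriers are in electronic energy in the gas phase. What does the change of basis set leave? Here, set against B3LYP-D3(BJ)/def2-SVP, PBE0-D3(BJ)/def2-TZVP//B3LYP-D3(BJ)/def2-SVP lowers the barrier, counted from the separated molecules, by 1.6 kcal/mol; both barriers are in electronic energy in the gas phase. One level is still to be checked, and for it set against B3LYP-D3(BJ)/def2-SVP, ωB97X-D/def2-TZVP//B3LYP-D3(BJ)/def2-SVP raises the barrier, counted from the separated molecules, by 4.3 kcal/mol; both barriers are in electronic energy in the gas phase.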